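`C[N+:9]([B-:5](F)(F)[CH2:2][C:8](c1ccc(Cl)cc1)=[CH2:6])=[CH2:3]`

C3, N9, B5, C2, C8 and C6 are the six reacting atoms of the ring in which the bonds change, and the step is drawn as `C[N+:9]([B-:5](F)(F)[CH2:2][C:8](c1ccc(Cl)cc1)=[CH2:6])=[CH2:3]>>C[N:9]([B:5](F)F)[CH2:3][CH2:6][C:8](c1ccc(Cl)cc1)=[CH2:2]`. At the saddle point these six atoms form a boat.

What has to change inside this ring? C6-C3 forms, and C2-B5 breaks in the same step. C8-C2 rises to a double bond. C6-C8 drops to a single bond, and N9-C3 drops to a single bond. The formal charges on N9 and B5 stand on the left side of the drawing and are gone on the right. The step drawn here, read from left to right, is a transfer of the allyl group from boron to the imine carbon within the adduct of an allylborane with an imine, over a ring of six, giving an aminoborane.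

How high is the climb to this saddle point? It carries several barrier numbers, all correct. Which kind of energy is meant, and from where does the count start?

Here the level is ωB97M-V/def2-TZVP//B3LYP-D3(BJ)/def2-SVP in the gas phase, energies are told in electronic energy and a barrier is measured from the reactant at its lowest located minimum, save where something else is named. On that footing the step faces a 16.5 kcal/mol barrier in electronic energy above the reactant at its lowest located minimum at ωB97M-V/def2-TZVP//B3LYP-D3(BJ)/def2-SVP in the gas phase.

What does zero-point energy do to that number? The climb comes out as a 16.7 kcal/mol barrier in electronic energy with zero-point energy above the reactant at its lowest located minimum at ωB97M-V/def2-TZVP//B3LYP-D3(BJ)/def2-SVP in the gas phase. Beside it, at B3LYP-D3(BJ)/def2-SVP in the gas phase, electronic energy with zero-point energy in place of electronic energy moves the barrier, counted from the reactant at its lowest located minimum, by 0.2 kcal/mol: the two values count as about the same.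

And enthalpy? The step now has a 16.0 kcal/mol barrier in enthalpy above the reactant at its lowest located minimum at ωB97M-V/def2-TZVP//B3LYP-D3(BJ)/def2-SVP in the gas phase.

The next quantity is the one that enters the rate constant of a step: the difference between the saddle point and the reactant, at a given temperature and standard state. Here the climb stands as an 18.5 kcal/mol barrier in free energy (harmonic, 1 atm) above the reactant at its lowest located minimum at ωB97M-V/def2-TZVP//B3LYP-D3(BJ)/def2-SVP in the gas phase. Beside it, at B3LYP-D3(BJ)/def2-SVP in the gas phase, free energy (harmonic, 1 atm) in place of electronic energy raises the barrier, counted from the reactant at its lowest located minimum, by 2.0 kcal/mol.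

What happens when the low modes are treated apart? The step has a 17.8 kcal/mol barrier in free energy (low modes after Grimme, 1 atm) above the reactant at its lowest located minimum at ωB97M-V/def2-TZVP//B3LYP-D3(BJ)/def2-SVP in the gas phase.

Does the standard state move either free energy? The harmonic value stands as an 18.5 kcal/mol barrier in free energy (harmonic, 1 M) above the reactant at its lowest located minimum at ωB97M-V/def2-TZVP//B3LYP-D3(BJ)/def2-SVP in the gas phase. The other value stands as a 17.8 kcal/mol barrier in free energy (low modes after Grimme, 1 M) above the reactant at its lowest located minimum at ωB97M-V/def2-TZVP//B3LYP-D3(BJ)/def2-SVP in the gas phase.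

That leaves the starting point. One molecule enters this step, so there are no separated partners to count from. The minimum at the reactant end of the path is a starting point of its own, and the count from it gives a 15.3 kcal/mol barrier in electronic energy above the minimum at the reactant end of the path at ωB97M-V/def2-TZVP//B3LYP-D3(BJ)/def2-SVP in the gas phase.

Where does the step lead? The right side of the drawing is the aminoborane `[CH2:2]=[C:8]([CH2:6][CH2:3][N:9](C)[B:5](F)F)c1ccc(Cl)cc1`, with its new bond C6-C3 in place.

The step has a reaction energy that comes to -25.5 kcal/mol in electronic energy between the minima at the two ends of the path at B3LYP-D3(BJ)/def2-SVP in the gas phase.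

It also has a reaction energy that comes to -25.5 kcal/mol in electronic energy between the minima at the two ends of the path at ωB97M-V/def2-TZVP//B3LYP-D3(BJ)/def2-SVP in the gas phase.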